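Here is the step: `O=C[C:3]1=[C:4](C(F)(F)F)[C@@H:9]2CC[C@H:5]1[C:1]2=[O:7]>>O=C[C:3]1=[CH:5]CC[CH:9]=[C:4]1C(F)(F)F.[C-:1]#[O+:7]`. On the left, the ketone carbon C1 carries O7 and bridges the two ring-junction carbons, C5 and C9. C5 stands next to C3, which bears the aldehyde group. C9 stands next to C4, which bears the trifluoromethyl group. C3 and C4 share the ring double bond. On the right, C1 and O7 have left as carbon monoxide, and the six-membered ring that remains has two double bonds. So C9-C1 and C5-C1 break, C9-C4 and C3-C5 rise to double bonds, C1-O7 rises to a triple bond, and C4-C3 drops to a single bond.

The step drawn here, read from left to right, is a cheletropic loss of carbon monoxide from a cyclic ketone to a diene.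

How high is the climb to the saddle point? And which figure does a chemist quote, given that one saddle point can carry several? Does the figure shift with the kind of energy, and with the place the count starts from?

Unless something else is named, an energy here is an electronic energy at ωB97M-V/def2-TZVP on geometries from B3LYP-D3(BJ)/def2-SVP in the gas phase, and a barrier is counted from the reactant at its lowest located minimum. On that footing, the step costs a barrier of 35.1 kcal/mol in electronic energy above the reactant at its lowest located minimum at ωB97M-V/def2-TZVP//B3LYP-D3(BJ)/def2-SVP in the gas phase.

Now the vibrations come in. Zero-point energy is the vibrational energy a molecule keeps even in its lowest state. With that term included, the calculation has a barrier of 32.5 kcal/mol in electronic energy with zero-point energy above the reactant at its lowest located minimum at ωB97M-V/def2-TZVP//B3LYP-D3(BJ)/def2-SVP in the gas phase. Next in line stands a barrier of 33.0 kcal/mol in enthalpy above the reactant at its lowest located minimum at ωB97M-V/def2-TZVP//B3LYP-D3(BJ)/def2-SVP in the gas phase. The figure many of us reach for comes after that: a barrier of 31.9 kcal/mol in free energy (harmonic, 1 atm) above the reactant at its lowest located minimum at ωB97M-V/def2-TZVP//B3LYP-D3(BJ)/def2-SVP in the gas phase. Treating the low modes differently, the step has a barrier of 32.1 kcal/mol in free energy (low modes after Grimme, 1 atm) above the reactant at its lowest located minimum at ωB97M-V/def2-TZVP//B3LYP-D3(BJ)/def2-SVP in the gas phase. The standard state is the remaining choice, and with the harmonic treatment it appears as a barrier of 31.9 kcal/mol in free energy (harmonic, 1 M) above the reactant at its lowest located minimum at ωB97M-V/def2-TZVP//B3LYP-D3(BJ)/def2-SVP in the gas phase. With the low-mode treatment, the entry is a barrier of 32.1 kcal/mol in free energy (low modes after Grimme, 1 M) above the reactant at its lowest located minimum at ωB97M-V/def2-TZVP//B3LYP-D3(BJ)/def2-SVP in the gas phase.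

Where does the count begin? The reactant here is one molecule that falls apart. Its path has a starting point of its own. The step then has a barrier of 35.1 kcal/mol in electronic energy above the minimum at the reactant end of the path at ωB97M-V/def2-TZVP//B3LYP-D3(BJ)/def2-SVP in the gas phase.

And where does the step lead? It shows a reaction energy in electronic energy between the minima at the two ends of the path at ωB97M-V/def2-TZVP//B3LYP-D3(BJ)/def2-SVP in the gas phase that comes to 4.0 kcal/mol. It also shows a reaction energy in electronic energy between the minima at the two ends of the path at B3LYP-D3(BJ)/def2-SVP in the gas phase that comes to 6.6 kcal/mol.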